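`[H]/N=[CH:6]/[N:2](N)[C:8](=C)[NH:7]C`

Note to self, start at the ring: N2, C6, N7 and C8 are the reacting atoms, and at the saddle point they form a ring of four atoms. The step as drawn: `[H]/N=[CH:6]/[N:2](N)[C:8](=C)[NH:7]C>>[H]/N=[CH:6]/[NH:7]C.C=[C:8]=[N:2]N`. What changes in this step is this: a carbon-nitrogen bond forms, two carbon-nitrogen bonds break and a carbon-nitrogen single bond becomes a double bond; the class of this step holds steps that start from one molecule, taken from a public data set and computed anew, that share one pattern of such changes with it. The sorting looks at the changing bonds and at which of them share an atom, at nothing beyond in the molecule; the members hold up to 10 non-hydrogen atoms.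

The reactant is one open-chain molecule with four nitrogen atoms. N2 is its hub: it has no hydrogen and carries three groups, namely an amino group, C6 and C8. C6 bears one hydrogen and a double bond to a terminal imine nitrogen, which has a hydrogen of its own. C8 is an alkene carbon, with a double bond to a methylene end and single bonds to N2 and N7. N7 bears one hydrogen and a methyl group, and the drawn path from N7 to C6 runs through C8 and N2.

In this step N7-C6 forms, N2-C6 breaks, N7-C8 breaks, and N2-C8 rises to a double bond. The one molecule comes apart into two. One product, `[H]/N=[CH:6]/[NH:7]C`, is an amidine: C6 now bears the imine nitrogen, its hydrogen and N7, and N7 bears C6, a hydrogen and the methyl group. The other, `C=[C:8]=[N:2]N`, is a ketenimine: C8 now has two double bonds, one to the methylene end and one to N2, and N2 bears C8 and the amino group.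

The two barriers are taken from the minimum at the reactant end of the path; one level serves throughout, B3LYP-D3(BJ)/def2-SVP, for geometries and harmonic frequencies too; free energies are for an ideal gas at 1 atm, 298.15 K; in this class one molecule passes through the saddle point. From electronic to Gibbs free energy a barrier adds three changes: zero-point energy, thermal enthalpy, and entropy times minus the temperature. This step's barrier goes from 79.5 kcal/mol in electronic energy to 78.0 kcal/mol in free energy: by -1.5 kcal/mol. Four in five of 156 counted steps of the class show a correction from -3.6 kcal/mol to -0.6 kcal/mol, median -1.9 kcal/mol; this step's correction lies inside that range. For a further step of the class: its electronic barrier less 1.9 kcal/mol, margin 1.7 kcal/mol: enough in at least four of five counted steps. What the median correction gives here, 77.6 kcal/mol, misses the computed 78.0 kcal/mol by 0.4 kcal/mol: inside the margin.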